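Here is the step as drawn, and what I look at is which groups sit on the reacting atoms: `CC(C)C/[CH:2]=[CH:9]/[CH2:1][O:4][C:3](C)=[CH2:6]>>CC(C)C[C@H:2]([CH2:6][C:3](C)=[O:4])[CH:9]=[CH2:1]`. The step drawn here, read from left to right, is a Claisen-type [3,3]-sigmatropic rearrangement of an allyl vinyl or allyl aryl ether, sulfide or amine.

The reactant is an open chain with one oxygen in it, and O4 links two carbon fragments. On one side of O4 stands C3, a carbon that carries a methyl group and a double bond to C6, a methylene end with two hydrogens. On the other side stands C1, a methylene group joined to C9. C9 and C2 are the two carbons of a double bond drawn trans, each with one hydrogen. C2 also carries the isobutyl group. The methyl group on C3 and the isobutyl group on C2 are the two substituents on the reacting atoms; C1, C9 and C6 bear hydrogens and their chain neighbours alone. Neither molecule as drawn holds a ring, and no atom carries a formal charge.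

Read along the chain, the six reacting atoms run C6, C3, O4, C1, C9, C2, so C6 and C2 are the two ends of that run. The new bond C6-C2 forms between those ends, and O4-C1 breaks. C3-O4 rises to a double bond, and C6-C3 drops to a single bond. C1-C9 rises to a double bond, and C9-C2 drops to a single bond. At the saddle point these six atoms form a ring with the shape of a chair. The product is a ketone: O4 is now the carbonyl oxygen on C3, and C2 is a stereocentre bearing one hydrogen, the isobutyl group, a vinyl group made of C9 and C1, and the methylene C6.

Electronic energies in the gas phase, barriers from the reactant at its lowest located minimum; both levels on geometries from B3LYP-D3(BJ)/def2-SVP. -4.7 kcal/mol: by so much this step's barrier moves from B3LYP/def2-SVP, 31.8 kcal/mol, to B3LYP-D3(BJ)/def2-SVP, 27.1 kcal/mol. Over 2,091 steps of the class, computed alike, that change has a median of -3.3 kcal/mol; its middle eight tenths run from -5.2 kcal/mol to -1.6 kcal/mol: this step lies inside that span. What to allow for on a next step of this class computed alike: 1.9 kcal/mol around the barrier at B3LYP/def2-SVP with the class's median added, as in eight of ten or more of these steps. Tried on this step: 28.5 kcal/mol expected, 27.1 kcal/mol found at B3LYP-D3(BJ)/def2-SVP: off by 1.4 kcal/mol, inside the allowance.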